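Let us put the step on the board: `C[S:3]C.C=CC[CH2:4][Br:5]>>C=CC[CH2:4][S+:3](C)C.[Br-:5]`. The first thing the forecaster thought was that the sulfur should reach C4 from the side opposite Br5. The step drawn here, read from left to right, is a bimolecular alkylation of a sulfide by an alkyl halide to a sulfonium salt. We name the two molecules before we go on: partner A is `C[S:3]C`, which bears S3, and partner B is `C=CC[CH2:4][Br:5]`, which bears C4 and Br5. On the left, S3 carries two methyl groups, and C4 carries Br5 and a chain that ends in a double bond. On the right, S3 carries three carbons and a formal positive charge, and the bromide stands alone as an anion. So S3-C4 forms and C4-Br5 breaks in the same step.

Now we follow the forecaster's reasoning from these structures. The forecaster reasoned that the double bond stood one carbon away from C4 and would give the transition state no direct help. The forecaster judged that partner B would behave as a plain straight-chain primary bromide with an open back side. A neutral sulfur with two methyl groups should be soft and polarizable, but it should be weaker than an anionic nucleophile. Bromide should be a good leaving group on a long, weak bond to carbon. From these points the forecaster inferred a figure for the barrier above the complex of the two partners. The forecaster guessed a length for each of the two bonds at the transition state. It expected C4-Br5 to be stretched past its starting length and S3-C4 to stand outside its final length. The forecaster assumed that the charge-separated products would lie somewhat above the neutral reactants in energy. It concluded that the transition state should be central.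

Now we turn to the calculation, and we take three questions in turn: the lengths of the two bonds, the height of the climb, and the look of the saddle point. We begin with the shape of the path. The path has a single stage, and its saddle point carries a single imaginary frequency of 383i cm-1.

The bond that is lost comes first on our board. Partner B begins with C4-Br5 at 1.99 Å at the reactant end of the path, and the saddle point has C4-Br5 at 2.53 Å at the transition state. The forecast of 2.45 Å for C4-Br5 was 0.08 Å too short, which counts as a hit.

Next comes the bond to sulfur. For this pair of atoms we write down S3-C4 at 1.84 Å at the product end of the path, set against S3-C4 at 2.53 Å at the transition state. The forecast of 2.50 Å for S3-C4 was 0.03 Å too short, which counts as a hit.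

For the climb we need a convention on the board. Unless something else is named, an energy here is an electronic energy at ωB97M-V/def2-TZVP on geometries from B3LYP-D3(BJ)/ma-def2-SVP (with p functions on hydrogen) in a conductor-like polarizable continuum model of acetonitrile, and a barrier is counted from the complex of the two partners; the geometries were optimised in that medium too. We can start with the frontier orbitals of the two partners, side by side. The gap from the HOMO of partner A to the LUMO of partner B at B3LYP-D3(BJ)/ma-def2-SVP (with p functions on hydrogen), 5.7 eV, is smaller than the gap from the HOMO of partner B to the LUMO of partner A at B3LYP-D3(BJ)/ma-def2-SVP (with p functions on hydrogen), 7.7 eV. What does it cost to bring each partner into its saddle-point shape? The electronic distortion energy of partner B at B3LYP-D3(BJ)/ma-def2-SVP (with p functions on hydrogen) in a conductor-like polarizable continuum model of acetonitrile, 22.3 kcal/mol, is larger than that of partner A, 0.1 kcal/mol. Against that cost stands an electronic interaction energy of -10.8 kcal/mol between the two distorted partners at the transition state at B3LYP-D3(BJ)/ma-def2-SVP (with p functions on hydrogen) in a conductor-like polarizable continuum model of acetonitrile. The medium belongs on the board as well. Going from the gas phase to a conductor-like polarizable continuum model of acetonitrile at B3LYP-D3(BJ)/ma-def2-SVP (with p functions on hydrogen), both on the geometries optimised in a conductor-like polarizable continuum model of acetonitrile, in electronic energy, lowers the barrier, counted from the separated molecules, by 7.2 kcal/mol.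

How high is the climb from the complex, then? The barrier in electronic energy above the complex of the two partners in a conductor-like polarizable continuum model of acetonitrile, always with the saddle point and the minima on both sides as optimised at B3LYP-D3(BJ)/ma-def2-SVP (with p functions on hydrogen), comes to 14.6 kcal/mol at B3LYP-D3(BJ)/ma-def2-SVP (with p functions on hydrogen), 14.4 kcal/mol at B3LYP-D3(BJ)/def2-TZVP, 17.2 kcal/mol at PBE0-D3(BJ)/def2-TZVP, 21.0 kcal/mol at ωB97X-D/def2-TZVP and 20.1 kcal/mol at ωB97M-V/def2-TZVP. The blind forecast of 22.0 kcal/mol for the barrier in electronic energy above the complex of the two partners at ωB97M-V/def2-TZVP//B3LYP-D3(BJ)/ma-def2-SVP (with p functions on hydrogen) in a conductor-like polarizable continuum model of acetonitrile was 1.9 kcal/mol too high, which counts as a hit. Between the two ends of the path, the calculation has a reaction energy of -11.2 kcal/mol in electronic energy between the minima at the two ends of the path at ωB97M-V/def2-TZVP//B3LYP-D3(BJ)/ma-def2-SVP (with p functions on hydrogen) in a conductor-like polarizable continuum model of acetonitrile. At this level and between these minima, the forecaster's guess that the products would lie somewhat above the reactants does not hold.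

That leaves the look of the saddle point, and for this we need bonds and charges in numbers. The bond orders are of Wiberg's kind, in the IAO basis and the charges are IAO charges, at B3LYP-D3(BJ)/ma-def2-SVP (with p functions on hydrogen). Where does the charge sit along the way? At S3 we read a charge of 0.04 e on S3 at the reactant end of the path, then a charge of 0.26 e on S3 at the transition state. At Br5 we read a charge of -0.15 e on Br5 at the reactant end of the path, then a charge of -0.64 e on Br5 at the transition state. Between the two molecules, partner A has given up 0.29 e of charge at the transition state, and partner B has taken up 0.29 e of charge at the transition state. And the bonds themselves? The saddle point shows a bond order of 0.36 for S3-C4 at the transition state and a bond order of 0.45 for C4-Br5. How far has each moved from where it began? S3-C4 has covered 37% of the way to its product bond order, and C4-Br5 has covered 53% of the way to its product bond order. The two forming and breaking bonds have made 45% of their change in bond order on average. The blind forecast that the transition state would be central holds: the saddle point is central.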